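`CC[CH:5]=[C:8]=O.CC(C)(C)[CH:4]=[C:3]=O`

The question is what the group on C4 does to the barrier of this ketene dimerization, with tert-butyl in one member and chloro in the other. The structures give the setting: in the tert-butyl member `CC[CH:5]=[C:8]=O` meets `CC(C)(C)[CH:4]=[C:3]=O`, and in the chloro member the same ketene meets `O=[C:3]=[CH:4]Cl`. C5 bears the ethyl group and is doubly bonded to C8, the carbon that holds the oxygen of that ketene. C4 bears the varied group and is doubly bonded to C3, the carbon that holds the oxygen of the partner. The bonds C5-C3 and C8-C4 form, while C5-C8 and C4-C3 each drop to a single bond. The product, `CC[C@H:5]1[C:8](=O)[C@H:4](C(C)(C)C)[C:3]1=O` or `CC[C@H:5]1[C:3](=O)[C@H:4](Cl)[C:8]1=O`, is a four-membered ring with two ketone groups. The varied group sits on a reacting atom: C4 gains the new bond to C8.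

From the structures the forecaster expected the chloro member to have the lower barrier. It reasoned that chlorine would withdraw density inductively and make C3 more electrophilic. The forecaster argued that a tert-butyl group on C4 would push against the ethyl group as the ring closed. Chlorine should be compact enough to offer little of that resistance. The forecaster judged that both effects would point the same way, and it put a figure on the gap that they would open.

Energies are given in electronic energy at ωB97M-V/def2-TZVP//B3LYP-D3(BJ)/def2-SVP in the gas phase, unless something else is named, and a barrier is counted from the separated molecules. The blind forecast that the chloro member would have the lower barrier holds: the barrier in electronic energy above the separated molecules at ωB97M-V/def2-TZVP//B3LYP-D3(BJ)/def2-SVP in the gas phase for the tert-butyl member, 18.0 kcal/mol, is higher than that for the chloro member, 10.8 kcal/mol. On the size of the gap, the blind forecast of 6.0 kcal/mol for the gap by which the chloro member would lie below the other, both barriers taken in electronic energy above the separated molecules at ωB97M-V/def2-TZVP//B3LYP-D3(BJ)/def2-SVP in the gas phase, came out 1.2 kcal/mol too small, which counts as a hit. The barrier in electronic energy above the separated molecules at ωB97M-V/def2-TZVP//B3LYP-D3(BJ)/def2-SVP in the gas phase of the chloro member lies 7.2 kcal/mol below that of the tert-butyl member.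

The transition states come next, and the charges are IAO charges and the bond orders are of Wiberg's kind, in the IAO basis, at B3LYP-D3(BJ)/def2-SVP. The change sits on C4, and the bond to look at is C8-C4, set beside C5-C3. For these two forming bonds, at the transition state of the tert-butyl member, C8-C4 is less advanced than C5-C3, and at the transition state of the chloro member, C5-C3 is further along than C8-C4. Along the path of the step, the transition state is central in both members. On the atom that carries the varied group, the charge on C4 at the transition state of the tert-butyl member, -0.33 e, is more positive than that at the transition state of the chloro member, -0.36 e. The two members are about the same in the mean share of their change in bond order that the two forming bonds have made, the charge on C5, the charge on C8, the charge on C3 and the synchronicity, all at the transition state. Where the step ends, the reaction energy in electronic energy between the separate, relaxed molecules of the two sides at ωB97M-V/def2-TZVP//B3LYP-D3(BJ)/def2-SVP in the gas phase for the chloro member, -32.0 kcal/mol, is lower than that for the tert-butyl member, -30.7 kcal/mol. At the level of the geometries alone, the barrier in electronic energy above the separated molecules at B3LYP-D3(BJ)/def2-SVP in the gas phase for the tert-butyl member, 14.0 kcal/mol, is higher than that for the chloro member, 7.1 kcal/mol.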